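`CC(C)O/[CH:5]=[CH:6]/[O:2][CH2:9][C:4]#[CH:3]`

You have two bonds to deal with in this step: C5-C3 has to be made and O2-C9 has to be broken, and you can read both from the drawing: `CC(C)O/[CH:5]=[CH:6]/[O:2][CH2:9][C:4]#[CH:3]>>CC(C)O[C@H:5]([CH:3]=[C:4]=[CH2:9])[CH:6]=[O:2]`. The step drawn here, read from left to right, is a propargyl Claisen-type [3,3]-sigmatropic rearrangement to an allene.

What is the reactant? It is one open chain built around a carbon-carbon double bond, C5-C6. An isopropoxy group stands on C5. On C6 stands the ether oxygen O2, and O2 carries a propargyl group: the methylene carbon C9, then the alkyne carbons C4 and C3. C3 is the alkyne end and bears a hydrogen.

And the product? It is again one molecule, an aldehyde and an allene at once. C6 is now the formyl carbon and O2 its oxygen. The allene runs through C3, C4 and C9, with C9 as a methylene end, and it hangs on C5 through the new bond at C3. C5, with its isopropoxy group, is drawn as a stereocentre with a defined configuration.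

Which bonds change besides the two you began with? C6-O2 rises to a double bond. C5-C6 drops to a single bond. C9-C4 rises to a double bond. C4-C3 drops to a double bond. At the transition state the atoms C5, C6, O2, C9, C4 and C3 form a ring of six atoms.

Energies, geometries and harmonic frequencies alike come from B3LYP-D3(BJ)/def2-SVP, gas phase; the class is one in which one molecule becomes another; both reaction energies are differences between the reactant and the product, each at its lowest located minimum, product side less reactant side. This step's reaction energy: -23.6 kcal/mol in electronic energy, -24.7 kcal/mol with zero-point energy; the correction is -1.1 kcal/mol. Every vibration keeps some energy even at absolute zero, its zero-point energy; the number of molecules stays the same, so no free motion is traded for vibration: the correction comes from vibrations that have grown stiffer or softer. Leaving the class aside and counting all 14,077 computed steps in which one molecule becomes another, none larger than 26 non-hydrogen atoms, the correction has a median of 0.0 kcal/mol, and four in five lie between -0.9 kcal/mol and +1.8 kcal/mol; for any such step of a class not counted here the electronic reaction energy stands as the estimate; margin 1.8 kcal/mol. Counting this class alone, 197 steps give a median correction of -0.9 kcal/mol, four in five between -1.2 kcal/mol and -0.3 kcal/mol; the step told here stands inside that range. The finer rule puts the reaction energy with zero-point energy of a further step of the class at its electronic reaction energy less 0.9 kcal/mol, margin 0.6 kcal/mol, as far as that range reaches from the median; such a margin covers the correction alone and says nothing of how accurate either reaction energy is. On this step the coarser rule adds nothing: -23.6 kcal/mol against -24.7 kcal/mol computed, 1.1 kcal/mol apart, inside the coarser rule's margin of 1.8 kcal/mol. The class's rule yields -23.6 kcal/mol less 0.9 kcal/mol, that is -24.5 kcal/mol, and leaves 0.2 kcal/mol to the computed -24.7 kcal/mol: inside the class's margin of 0.6 kcal/mol; of the two the class's rule lands nearer.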